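Which groups sit on the reacting atoms can be read from the drawing: `C[C:8]#[N+:7][S-:4].COC[CH:1]=[C:6](C)C>>COC[C@@H:1]1[C:8](C)=[N:7][S:4][C:6]1(C)C`. As drawn, from left to right, this step is a 1,3-dipolar cycloaddition of a nitrile sulfide to an alkene. The nitrile sulfide carries a methyl group on C8, and its chain of three atoms runs from C8 through N7, which bears the formal positive charge, to S4, which bears the formal negative charge. C8 and N7 are joined by a triple bond. The alkene has its double bond between C1 and C6. C1 bears one hydrogen and a methoxymethyl group, whose methylene carbon is bonded to the ether oxygen; C6 bears two methyl groups. Two bonds form: C8-C1 joins the carbon end of the nitrile sulfide to the alkene carbon with the ether side chain, and S4-C6 joins sulfur to the alkene carbon with the two methyl groups. C1-C6 drops to a single bond, and C8-N7 is a double bond in the product. The product is uncharged as drawn and contains a ring of five atoms, C1, C8, N7, S4 and C6, with a drawn stereocentre at C1. Each barrier stands above the separated molecules; all barriers rest on electronic energies from B3LYP-D3(BJ)/def2-SVP; the structures are the gas-phase ones throughout, and a solvent model is laid on them in single-point calculations. For this step the calculation gives a barrier of 4.7 kcal/mol in the gas phase and of 9.5 kcal/mol in a conductor-like polarizable continuum model of acetonitrile; that makes a shift of +4.8 kcal/mol. Among the steps counted for the class, 570 in all, eight of ten shifts lie from +1.7 kcal/mol to +4.4 kcal/mol, around a median of +2.6 kcal/mol; this step, itself counted, lies above that span. Where a further step of this class comes in, the estimate of the barrier in the conductor-like model of acetonitrile is the value in the gas phase plus 2.6 kcal/mol, the margin being 1.8 kcal/mol, the farthest that the span runs from its median; no error of a continuum model is in that margin, only the spread of the shift; the margin of this class is larger than half of its median shift (1.8 kcal/mol against 2.6 kcal/mol): in eight of ten counted steps the barrier shifts the same way, by +1.7 kcal/mol at one end and +4.4 kcal/mol at the other. Taking this step as the case, 4.7 kcal/mol plus 2.6 kcal/mol is 7.3 kcal/mol, while the conductor-like model of acetonitrile gives 9.5 kcal/mol, so that 2.2 kcal/mol lies between the two, outside the margin; the barrier in the gas phase, left as it is, lies 4.8 kcal/mol from the value computed in the conductor-like model of acetonitrile.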